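Notes to self, one substituent swap. The reaction as drawn for the methoxymethyl member: `CC(C)[C:9]#[N+:1][O-:2].COC[C:7]#[CH:3]>>COC[c:7]1[c:9](C(C)C)[n:1][o:2][cH:3]1`. Reading it: C9 is the carbon of the nitrile oxide `CC(C)[C:9]#[N+:1][O-:2]` and carries an isopropyl group; C9 is bonded to N1, and N1 to O2. The alkyne `[CH:3]#[C:7]COC` has the methoxymethyl group on C7 and a hydrogen on the terminal C3. Two bonds form, C9-C7 and O2-C3, so a ring of five atoms closes.

The one change: the other member has the alkyne `[CH:3]#[C:7]C(F)(F)F`, with a trifluoromethyl group on C7 in place of the methoxymethyl group. The nitrile oxide is the same in both. The varied group sits directly on C7, an atom that takes on a new bond.

The forecaster reasoned that the occupied pi system of the nitrile oxide would donate into the empty pi orbital of the alkyne. It reasoned that the trifluoromethyl group would pull on the triple bond and lower that empty orbital. The methoxymethyl group was thought to give a plain alkyl-type alkyne with a higher empty orbital. The forecaster expected the trifluoromethyl member to have the lower barrier and guessed a size for the gap.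

Unless something else is named, barriers are counted from the separated molecules and given in electronic energy, in the gas phase, at ωB97M-V/def2-TZVP//B3LYP-D3(BJ)/def2-SVP. On direction, the blind forecast that the trifluoromethyl member would have the lower barrier holds: the barrier in electronic energy above the separated molecules at ωB97M-V/def2-TZVP//B3LYP-D3(BJ)/def2-SVP in the gas phase for the trifluoromethyl member, 9.5 kcal/mol, is lower than that for the methoxymethyl member, 13.0 kcal/mol. The blind forecast of 3.0 kcal/mol for the gap by which the trifluoromethyl member would lie below the other, both barriers taken in electronic energy above the separated molecules at ωB97M-V/def2-TZVP//B3LYP-D3(BJ)/def2-SVP in the gas phase, came out 0.5 kcal/mol too small, which counts as a hit. In the calculation, the barrier in electronic energy above the separated molecules at ωB97M-V/def2-TZVP//B3LYP-D3(BJ)/def2-SVP in the gas phase of the methoxymethyl member lies 3.5 kcal/mol above that of the trifluoromethyl member. For comparison, the barrier in electronic energy above the separated molecules at B3LYP-D3(BJ)/def2-SVP in the gas phase for the methoxymethyl member, 7.9 kcal/mol, is higher than that for the trifluoromethyl member, 4.7 kcal/mol.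

Now the transition state of each member. By bond order is meant the Wiberg bond order in the IAO basis, by charge the IAO charge, at B3LYP-D3(BJ)/def2-SVP. In both members the reacting atoms form a ring of five atoms there. The change sits on C7. The bond to ask about next is C9-C7, read against O2-C3. C9-C7 and O2-C3 are about equally far along at the transition state of the methoxymethyl member, and C9-C7 and O2-C3 are about equally far along at the transition state of the trifluoromethyl member. The evenness of the two bonds has a number too: the methoxymethyl member shows a synchronicity of 0.93 at the transition state of the methoxymethyl member, and the trifluoromethyl member shows a synchronicity of 0.98 at the transition state of the trifluoromethyl member.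

Next, the broad readings. The two members are about the same in the mean share of their change in bond order that the two forming bonds have made, the charge on C9 and the charge on O2, all at the transition state. On position along the path, the transition state is early in both members. At the product end of the path, the reaction energy in electronic energy between the separate, relaxed molecules of the two sides at ωB97M-V/def2-TZVP//B3LYP-D3(BJ)/def2-SVP in the gas phase for the trifluoromethyl member, -89.6 kcal/mol, is lower than that for the methoxymethyl member, -84.4 kcal/mol.

That leaves the two alkyne carbons, C7 with the group on it and then the terminal C3. The charge on C7 at the transition state of the trifluoromethyl member, -0.15 e, is more negative than that at the transition state of the methoxymethyl member, -0.10 e. Moving along the old triple bond, the charge on C3 at the transition state of the trifluoromethyl member, -0.11 e, is more positive than that at the transition state of the methoxymethyl member, -0.17 e. Does the charge on C3 go along with the barrier here?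

In this pair the lower barrier in electronic energy above the separated molecules at ωB97M-V/def2-TZVP//B3LYP-D3(BJ)/def2-SVP in the gas phase goes with the less negative charge on C3 at the transition state.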